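Across `CC[C:6]([C:2](C)=[CH2:3])=[N+:7]=[N-:5]>>CC[C:6]1=[C:2](C)[CH2:3][N:5]=[N:7]1`, the bond to be made is C3-N5, and the double bonds C2-C3 and C6-N7 each drop to a single bond. As drawn, from left to right, this step is a 1,5-electrocyclisation of a vinyldiazo compound to a 3H-pyrazole. No pair of atoms loses its bond entirely in the drawing. The reactant is an open chain: C6 carries an ethyl group and the diazo group, whose inner nitrogen N7 bears a formal positive charge and whose terminal nitrogen N5 bears a formal negative charge. C2 carries a methyl group, and C3 is the methylene end of the alkene, with two hydrogens. The new C3-N5 bond links the two ends of this chain, so one ring closes. C2-C6, a single bond in the reactant, rises to a double bond. The product is a five-membered ring of C6, C2, C3, N5 and N7 that carries no formal charges. Its two ring double bonds are C2-C6 and N7-N5, and C3 is the ring atom outside both. For both reaction energies the reactant side's energy is taken off the product side's: a difference between the reactant and the product, each at its lowest located minimum; a single level serves throughout, B3LYP-D3(BJ)/def2-SVP in the gas phase, for geometries and harmonic frequencies too; throughout this class one molecule becomes another; free energies are for ideal gases at 298.15 K, each species at 1 atm. The electronic reaction energy of this step, -9.6 kcal/mol, becomes -8.0 kcal/mol in free energy: the correction amounts to +1.6 kcal/mol. +1.2 kcal/mol is the entropy term by itself: with the count of molecules unchanged, translation carries over and rotation nearly so; the rest of the correction, +0.4 kcal/mol, is zero-point energy and thermal enthalpy. Over 14,077 computed steps of every class in which one molecule becomes another (up to 26 non-hydrogen atoms), the corrections centre on a median of 0.0 kcal/mol, with four in five between -1.7 kcal/mol and +2.8 kcal/mol; where no class is known, nothing is added to the electronic reaction energy; keep a margin of 2.8 kcal/mol. +1.8 kcal/mol is the median correction of 97 counted steps of this one class; four in five of them lie from +1.0 kcal/mol to +2.4 kcal/mol; the step told here stands inside that range. To estimate the reaction energy in free energy of a further step of this class, add 1.8 kcal/mol to its electronic reaction energy and allow 0.8 kcal/mol, as far as that range reaches from the median; the two margins come from how far the corrections scatter; the error of the level itself is in neither. Here the rule by the count of molecules leaves -9.6 kcal/mol as it stands, and the calculation gives -8.0 kcal/mol: a gap of 1.6 kcal/mol, inside that rule's margin of 2.8 kcal/mol. With the class known, -9.6 kcal/mol plus 1.8 kcal/mol comes to -7.8 kcal/mol, which leaves 0.2 kcal/mol to the computed -8.0 kcal/mol, inside the class's margin of 0.8 kcal/mol; of the two the class's rule lands nearer.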